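The reaction `O[CH:7]=[CH2:8].[H]/N=C(/N)[CH:6]=O>>[H]/N=C(/N)[C:6](=O)[CH2:8][CH2:7]O` has two bonds to make and one to break: C8-C6 forms, C7-H6 forms, C6-H6 breaks, and C7-C8 drops to a single bond. What changes in this step is this: a carbon-carbon bond forms, a carbon-hydrogen bond forms, a carbon-hydrogen bond breaks and a carbon-carbon double bond becomes a single bond; the class of this step holds steps that start from two molecules, taken from a public data set and computed anew, that share one pattern of such changes with it. The class takes in which changing bonds share an atom and leaves out all else in a structure; in size the members go up to 10 non-hydrogen atoms. One molecule is ethenol, `[CH2:8]=[CH:7]O`, a two-carbon enol in which C7 bears a hydroxyl group and one hydrogen, while C8 is a terminal methylene carbon with two hydrogens. The other molecule, `[H]/N=C(/N)[CH:6]=O`, is an aldehyde. Its carbonyl carbon C6 bears the oxygen by a double bond, the hydrogen H6 and a further carbon. That further carbon carries an amino group and an imino group, and the imino nitrogen has one hydrogen. H6 is the only hydrogen on C6. Of the two carbons of the enol, the methylene end C8 is the one that bonds to C6, and the hydroxyl-bearing C7 is the one that bonds to the former H6. At the saddle point the reacting atoms C6, H6, C7 and C8 form a ring of four atoms. In the product, `[H]/N=C(/N)[C:6](=O)[CH2:8][CH2:7]O`, C6 is a ketone carbonyl carbon bonded to C8, C8 is a methylene group inside an open chain, and C7 is a second methylene group that bears the hydroxyl group and the former H6. One level throughout, B3LYP-D3(BJ)/def2-SVP, geometries and harmonic frequencies included; 298.15 K, ideal gases at 1 atm each; in this class two molecules meet at the saddle point; each barrier is taken from the separated molecules. A free energy of activation holds more than the electronic barrier: the changes in zero-point energy and thermal enthalpy, and the entropy change times minus the temperature. This step's barrier is 44.1 kcal/mol in electronic energy and 56.1 kcal/mol in free energy: a correction of +12.0 kcal/mol. Taken alone the entropy term amounts to +12.8 kcal/mol; joining two freely moving molecules into one unit at the saddle point trades translation and rotation for vibration. Four in five of 72 counted steps of the class show a correction from +10.0 kcal/mol to +14.5 kcal/mol, median +12.5 kcal/mol; this step's correction lies inside that range. Adding 12.5 kcal/mol to the electronic barrier of each of these steps gave the one in free energy to within 2.5 kcal/mol in at least four cases in five: the margin to keep. 44.1 kcal/mol plus 12.5 kcal/mol makes 56.6 kcal/mol; computed: 56.1 kcal/mol; the gap, 0.5 kcal/mol, lies inside the margin.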